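`C([CH:7]=[CH2:2])Oc1c(c(C(=O)OC)cc([c:1]1)OC)C(c1c(c2c(cc(oc2=O)C)cc1O)O)=O`

The bonds at issue are C2-C1 and C2-C7, in the step `C([CH:7]=[CH2:2])Oc1c(c(C(=O)OC)cc([c:1]1)OC)C(c1c(c2c(cc(oc2=O)C)cc1O)O)=O>>[c:1]12c(c(c(cc1OC)C(=O)OC)C(c1c(c3c(cc(C)oc3=O)cc1O)O)=O)OC[CH:7][CH2:2]2`. In kind, the step is a six-membered ring closure by an aryl radical on an allyl group.

C1 is the ring carbon that bears neither hydrogen nor substituent, and it lies between the carbon with the methoxy group and the carbon with the allyloxy group. C2 is the terminal methylene of that allyl group. C7 is its inner carbon, joined to the methylene next to the ether oxygen. C2-C1 forms. C2-C7 falls to a single bond. In the product as drawn, C7 carries one hydrogen and the unpaired electron, and the new ring holds C1, the neighbouring ring carbon, the ether oxygen, the methylene, C7 and C2. Elsewhere on the same ring stand an ester group and a ketone carbonyl that joins the fused bicyclic part.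

How far apart are C2 and C1 at the saddle, and how long is C2-C7 there? The transition state has C2-C1 at 2.35 Å in the transition structure and a C2-C7 distance of 1.34 Å at the saddle. The intact allyl group has C2-C7 of length 1.32 Å at the path's reactant end. The closed ring has C2-C1 of length 1.51 Å at the product end and a C2-C7 distance of 1.48 Å at the product end of the path.

How high is the barrier to this closure, and what energy separates the two sides? For the energies, the measure is gas-phase electronic energy, from the starting minimum. Geometries and energies stem from OrbMol v2, a neural network potential. The ring closure carries a 6.3 kcal/mol barrier. The balance of the step is a reaction energy of -41.3 kcal/mol, between the path's two minima. The path was followed from a single starting conformer. The potential imitates ωB97M-V/def2-TZVPD.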